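`C1CC1[C:1](/[CH:5]=[CH:4]\[CH3:3])=[O:2]`

Two bonds to track, H3-O2 to make and H3-C3 to break, in `C1CC1[C:1](/[CH:5]=[CH:4]\[CH3:3])=[O:2]>>C1CC1/[C:1](=[CH:5]/[CH:4]=[CH2:3])[OH:2]`. The step drawn here, read from left to right, is a [1,5] sigmatropic shift of hydrogen from a methyl group, cis to the carbonyl group, to the oxygen of an enone or enal, giving a dienol. The reactant `[CH3:3]/[CH:4]=[CH:5]\[C:1](=[O:2])C1CC1` is an enone: C1 carries O2 by a double bond, a cyclopropyl ring and C5. C5 is double-bonded to C4, and each of these two alkene carbons bears one hydrogen. C4 also bears the methyl carbon C3, and H3 is one of the three hydrogens on C3. The atoms C3, C4, C5, C1 and O2 make up an open chain, with H3 on C3 at one end and O2 at the other. Along that chain, C3-C4 rises to a double bond, C5-C1 rises to a double bond, C4-C5 drops to a single bond and C1-O2 drops to a single bond. The product `[CH2:3]=[CH:4]/[CH:5]=[C:1](\[OH:2])C1CC1` is a dienol: O2 now bears the former H3 as a hydroxyl group on C1, and C3 is a terminal methylene. The two barriers told here count from the reactant at its lowest located minimum; in this class one molecule passes through the saddle point; all at B3LYP-D3(BJ)/def2-SVP, geometries and harmonic frequencies too, as an ideal gas at 298.15 K and 1 atm. A Gibbs free energy of activation adds to the electronic barrier the changes in zero-point energy, thermal enthalpy and, times minus the temperature, entropy. This step's barrier is 28.4 kcal/mol in electronic energy and 27.1 kcal/mol in free energy: a correction of -1.3 kcal/mol. With 225 of the class's steps counted the median correction is -1.6 kcal/mol; four in five range from -2.0 kcal/mol to -1.2 kcal/mol; the step told here lies inside that range. A margin of 0.4 kcal/mol around the electronic barrier less 1.6 kcal/mol took in at least four in five of these steps: keep it for a further step. Here: 26.8 kcal/mol with the median correction, 27.1 kcal/mol by the calculation: 0.3 kcal/mol apart, inside the margin.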